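What sits on and next to the reacting atoms of the reactant, `FC(F)(F)[C:6](=[NH:1])[O:2][CH2:9]/[CH:5]=[CH:8]\c1cccnc1`? C6 carries a trifluoromethyl group, is double-bonded to N1, which bears one hydrogen, and is single-bonded to O2. O2 is joined to the methylene carbon C9, and C9 to C5, one end of the double bond C5-C8. C8 carries one hydrogen and a pyridine ring, with one ring carbon between the point of attachment and the ring nitrogen. The double bond is drawn with C9 and the pyridine ring cis.

What does the other side of the step hold? The product is `FC(F)(F)[C:6]([NH:1][C@@H:8](c1cccnc1)[CH:5]=[CH2:9])=[O:2]`. C6 is now the carbonyl carbon of an amide, and N1, with one hydrogen, links C6 to C8. C8 is a stereocentre, drawn as one configuration, with a hydrogen, the pyridine ring, N1 and C5 as its four substituents. C5 and C9 make up a vinyl group, with C9 as its methylene end.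

The step drawn here, read from left to right, is a [3,3]-sigmatropic rearrangement of an allylic imidate to an amide (the Overman type).

Which single bonds are new and which are gone? N1-C8 is the new bond on the product side. O2-C9 is lost, which leaves O2 with no bond to the methylene end.

What happens to the double bonds? C6-O2 rises to a double bond, and N1-C6 drops to a single bond. In the carbon chain, C9-C5 rises to a double bond, and C5-C8 drops to a single bond.

How do the two carbon ends differ as drawn? C8, which takes the new bond, bears the pyridine ring. C9, the end that loses O2, bears two hydrogens and no ring.

One set of geometries, optimised at B3LYP-D3(BJ)/def2-SVP, serves both levels; electronic energies in the gas phase are used throughout; reaction energies are differences between the reactant and the product, each at its lowest located minimum.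

From B3LYP-D3(BJ)/def2-SVP to ωB97M-V/def2-TZVP this step's reaction energy goes from -15.1 kcal/mol to -14.7 kcal/mol; that is a shift of +0.4 kcal/mol.

Among the 279 steps counted for this class, the median shift is +2.6 kcal/mol and eight of ten fall between +0.6 kcal/mol and +4.7 kcal/mol; this step, one of those counted, lies under that span.

With a further step of this class in hand, the estimate of the reaction energy at ωB97M-V/def2-TZVP is the value at B3LYP-D3(BJ)/def2-SVP plus 2.6 kcal/mol, usually to within 2.1 kcal/mol, as far as that span reaches from the median; the margin tells how well the one level can stand in for the other in this class, not how accurate either is.

Applied to this step, the rule turns -15.1 kcal/mol into -12.5 kcal/mol (plus 2.6 kcal/mol); the calculation at ωB97M-V/def2-TZVP has -14.7 kcal/mol, a gap of 2.2 kcal/mol, outside the margin.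

How often such an estimate holds was counted on some computed cases of the class; for further cases it may hold less often.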